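`C[C:5](C)(/[CH:8]=[CH:9]/c1ccc(F)cc1)[O:7][C:6]#[N:3]`

C5 carries two methyl groups and O7, and O7 links it to the cyano group made up of C6 and N3. Next to C5 stands the double bond between C8 and C9, and C9 carries a fluorophenyl ring. The reaction as drawn is `C[C:5](C)(/[CH:8]=[CH:9]/c1ccc(F)cc1)[O:7][C:6]#[N:3]>>C[C:5](C)=[CH:8][C@@H:9](c1ccc(F)cc1)[N:3]=[C:6]=[O:7]`. O7-C5 breaks and N3-C9 forms; C8-C9 drops to a single bond and N3-C6 drops from a triple to a double bond, while C5-C8 and C6-O7 each rise to a double bond. At the transition state N3, C6, O7, C5, C8 and C9 form a ring of six atoms. The step drawn here, read from left to right, is a [3,3]-sigmatropic rearrangement of an allylic cyanate or thiocyanate to an isocyanate or isothiocyanate.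

The forecaster reasoned that the cumulated isocyanate should be far more stable than the cyanate. The forecaster concluded that so strongly downhill a step would place its transition state early on the path. The forecaster argued that the two methyl groups on C5 should stabilize the positive charge building up as O7-C5 stretches. The fluorophenyl ring at C9 could delocalize charge or spin as N3-C9 forms. The forecaster assumed that forming a bond to an alkene carbon would lag behind cleaving a weak tertiary carbon-oxygen bond, so O7-C5 should change before N3-C9. The forecaster pictured the cyclic geometry keeping ionic character in check, and it expected a single stage with one saddle point and no intermediate. The aryl group at C9 and the two methyl groups at C5 should both lower the barrier.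

Energies are given in electronic energy at B3LYP-D3(BJ)/def2-SVP in the gas phase and a barrier is counted from the minimum at the reactant end of the path, unless something else is named. The charges are IAO charges and the bond orders are of Wiberg's kind, in the IAO basis. The atoms to watch are O7 and C5, then N3 and C9. 25% into the stretch of the path in which the bonds change, the electronic energy at B3LYP-D3(BJ)/def2-SVP in the gas phase stands at 8.4 kcal/mol above the minimum at the reactant end of the path; N3-C9 is 2.70 Å long (bond order 0.08), O7-C5 is 2.05 Å long (0.31). Where does the transition state lie? The transition state comes at 33% of the stretch of the path in which the bonds change. The blind forecast that the transition state would be early does not hold: judged by how far the bond changes have come at the transition state, 41% on average (under 40% early, over 60% late), the transition state is central; the per cent of the stretch says where it lies on the way, which is another measure.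

Do O7-C5 and N3-C9 change together or one after the other? The blind forecast that O7-C5 would change before N3-C9 along the path holds: along the path O7-C5 changes before N3-C9. O7-C5 is half changed at 20% of the stretch of the path in which the bonds change, while N3-C9 is half changed at 73% of that stretch. Now the shape of the path. The blind forecast that the path would run in one stage does not hold: the path runs in two stages through a single transition state, with no minimum between them.

How high is the transition state? The calculation gives a 14.5 kcal/mol barrier in electronic energy above the minimum at the reactant end of the path at ωB97M-V/def2-TZVP//B3LYP-D3(BJ)/def2-SVP in the gas phase. Against that stands an 8.5 kcal/mol barrier in electronic energy above the minimum at the reactant end of the path at B3LYP-D3(BJ)/def2-SVP in the gas phase. The blind forecast of 21.0 kcal/mol for the barrier in electronic energy above the minimum at the reactant end of the path at B3LYP-D3(BJ)/def2-SVP in the gas phase proved 12.5 kcal/mol too high.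

Turn to N3-C9 and O7-C5 once more. 99% into the stretch of the path in which the bonds change, the electronic energy at B3LYP-D3(BJ)/def2-SVP in the gas phase stands at 12.1 kcal/mol below the minimum at the reactant end of the path; N3-C9 is 1.53 Å long (bond order 0.86), O7-C5 is 2.88 Å long (0.01). The path goes on beyond the point at 99% of that stretch: the energy there is still 12.0 kcal/mol above the minimum at the product end of the path. The step has a reaction energy that comes to -24.1 kcal/mol in electronic energy between the minima at the two ends of the path at B3LYP-D3(BJ)/def2-SVP in the gas phase.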